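For the step `CC[C:6]1=[CH:8][CH:2]=[CH:9]C1.C[C:5]#[C:1]C#N>>CC[C@@:6]12C[C@@H:9]([CH:2]=[CH:8]1)[C:5](C)=[C:1]2C#N`, which bonds change, and how high is the barrier at each level of theory?

Two bonds form, C6-C1 and C9-C5. In the same step, C6-C8 and C2-C9 each drop to a single bond, C8-C2 rises to a double bond, and C1-C5 goes from a triple bond to a double bond. In `CC[C:6]1=[CH:8][CH:2]=[CH:9]C1`, C6 carries the ethyl group and a methylene carbon links C6 and C9 in a five-membered ring. In `C[C:5]#[C:1]C#N`, C5 carries the methyl group and C1 carries the cyano group. The product `CC[C@:6]12[CH:8]=[CH:2][C@H:9](C1)[C:5](C)=[C:1]2C#N` keeps the methylene carbon as a bridge between C6 and C9.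

As drawn, from left to right, this step is a Diels-Alder reaction with an alkyne as the dienophile.

At the saddle point, the reacting atoms form a ring of six atoms. The saddle point and the minima on both sides were optimised at B3LYP-D3(BJ)/def2-SVP, and each further level is a single point on those structures. What barrier and reaction energy belong to the level of the geometry, and what does each further level give?

Energies are given in electronic energy at B3LYP-D3(BJ)/def2-SVP in the gas phase and a barrier is counted from the separated molecules, unless something else is named. The calculation gives a barrier that comes to 11.8 kcal/mol above the separated molecules, in electronic energy at B3LYP-D3(BJ)/def2-SVP in the gas phase. For the step as drawn, it also yields a reaction energy of -35.6 kcal/mol between the separate, relaxed molecules of the two sides, in electronic energy at B3LYP-D3(BJ)/def2-SVP in the gas phase.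

What remains when the dispersion term is left out? The single point for this case yields a barrier that comes to 21.6 kcal/mol above the separated molecules, in electronic energy at B3LYP/def2-SVP//B3LYP-D3(BJ)/def2-SVP in the gas phase. Alongside that barrier stands a reaction energy of -25.3 kcal/mol between the separate, relaxed molecules of the two sides, in electronic energy at B3LYP/def2-SVP//B3LYP-D3(BJ)/def2-SVP in the gas phase. At B3LYP-D3(BJ)/def2-SVP, in electronic energy, the D3(BJ) dispersion term lowers the barrier, counted from the separated molecules, by 9.8 kcal/mol.

What happens when the basis set changes and the dispersion term stays in? This single point arrives at a barrier that comes to 14.5 kcal/mol above the separated molecules, in electronic energy at B3LYP-D3(BJ)/def2-TZVP//B3LYP-D3(BJ)/def2-SVP in the gas phase. It also carries a reaction energy of -29.7 kcal/mol between the separate, relaxed molecules of the two sides, in electronic energy at B3LYP-D3(BJ)/def2-TZVP//B3LYP-D3(BJ)/def2-SVP in the gas phase. From B3LYP-D3(BJ)/def2-SVP to B3LYP-D3(BJ)/def2-TZVP//B3LYP-D3(BJ)/def2-SVP the barrier, counted from the separated molecules, rises by 2.7 kcal/mol; both barriers are in electronic energy in the gas phase.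

Next, the basis set returns to that of the geometry and another functional takes over. Here the calculation arrives at a barrier that comes to 9.7 kcal/mol above the separated molecules, in electronic energy at PBE0-D3(BJ)/def2-SVP//B3LYP-D3(BJ)/def2-SVP in the gas phase. The same single point carries a reaction energy of -45.5 kcal/mol between the separate, relaxed molecules of the two sides, in electronic energy at PBE0-D3(BJ)/def2-SVP//B3LYP-D3(BJ)/def2-SVP in the gas phase. From B3LYP-D3(BJ)/def2-SVP to PBE0-D3(BJ)/def2-SVP//B3LYP-D3(BJ)/def2-SVP the barrier, counted from the separated molecules, falls by 2.1 kcal/mol; both barriers are in electronic energy in the gas phase.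

One single point remains, and it changes both functional and basis set. It comes to a barrier that comes to 14.5 kcal/mol above the separated molecules, in electronic energy at M06-2X/6-31G(d)//B3LYP-D3(BJ)/def2-SVP in the gas phase. For the step as drawn, this single point has a reaction energy of -39.4 kcal/mol between the separate, relaxed molecules of the two sides, in electronic energy at M06-2X/6-31G(d)//B3LYP-D3(BJ)/def2-SVP in the gas phase. From B3LYP-D3(BJ)/def2-SVP to M06-2X/6-31G(d)//B3LYP-D3(BJ)/def2-SVP the barrier, counted from the separated molecules, rises by 2.7 kcal/mol; both barriers are in electronic energy in the gas phase.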